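Start at the reactant end of the path, before any bond has started to change. The reaction as drawn is `[CH:6]#[N+:1][CH2-:3].C/[CH:4]=[CH:2]/[N+](=O)[O-]>>C[C@H:4]1[CH:6]=[N:1][CH2:3][C@@H:2]1[N+](=O)[O-]`. The step drawn here, read from left to right, is a 1,3-dipolar cycloaddition of a nitrile ylide to an alkene.

I read the left-hand side the way I read any pair of starting materials: atom by atom, asking what is attached to what. The nitrile ylide, `[CH:6]#[N+:1][CH2-:3]`, is a chain of three heavy atoms. C6 at one end carries one hydrogen and a triple bond to N1. N1 stands in the middle, with a formal positive charge and a single bond to C3. C3 at the other end is a methylene carbon with a formal negative charge. This chain bears hydrogens on its two end carbons and no other group.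

The alkene, `C/[CH:4]=[CH:2]/[N+](=O)[O-]`, has its double bond between C4 and C2. C4 carries a methyl group and one hydrogen. C2 carries a nitro group and one hydrogen, and the nitrogen of that group is bonded directly to C2.

Now the bookkeeping, as for any ring I plan to build. Each end of the chain has to reach one carbon of the alkene. C6-C4 forms, joining the hydrogen-bearing end of the chain to the carbon with the methyl group. C3-C2 forms, joining the methylene end to the carbon with the nitro group. C4-C2 drops to a single bond.

The product, `C[C@H:4]1[CH:6]=[N:1][CH2:3][C@@H:2]1[N+](=O)[O-]`, is a five-membered ring of four carbons and one nitrogen. Going round it, the atoms run C4, C6, N1, C3, C2 and back to C4. C6 keeps its hydrogen and now has a double bond to N1. C3 is a methylene carbon between N1 and C2. The methyl group stays on C4 and the nitro group stays on C2. The formal charges drawn on N1 and C3 are gone from the product, while the nitro group is drawn the same way on both sides.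

Those are the two ends of the path. The question now is where along it the saddle point lies.

Counted from the complex of the two partners, the energies are electronic, at B3LYP-D3(BJ)/def2-SVP in the gas phase; how far a bond has come is measured by the share made of its change in Wiberg bond order from end to end of the path. The step has a barrier of 4.7 kcal/mol and a reaction energy of -62.1 kcal/mol. The saddle point has C6-C4 at 2.25 Å (bond order 0.30) and C3-C2 at 2.75 Å (bond order 0.14). There the two forming bonds have come 21% of their way on the mean; in its class, 166 steps computed alike, the median is 23% and eight of ten lie between 17% and 27%: this step lies inside that span. Of these steps the half with a reaction energy of -61.9 kcal/mol or under has its saddle points at a median of 22%, the other half at 24%: in this class the bonds have come less far at the saddle points of the more downhill steps; this step is of the more downhill half. Three classes, computed alike and ordered by their median reaction energies, each with that median and, behind it, the median of how far the bonds have come at its saddle points: this step's own class, 166 steps: -61.9 kcal/mol, 23%; 94 steps of the kind a six-electron ring closure of a dienylketene to a cyclohexa-2,4-dienone: -28.2 kcal/mol, 28%; 632 steps of the kind an electrocyclic ring opening of a cyclobutenone to a vinylketene: -1.5 kcal/mol, 59%. Eight of ten or more of the steps of this step's class keep within 6 points of its median; allow for as much on a next step of the class; less far the more downhill that next step is. For steps of this kind the more reliable ωB97M-V/def2-TZVP puts the reaction energy about 8 kcal/mol lower than B3LYP-D3(BJ)/def2-SVP does, which would make it about -70 kcal/mol for this step. At ωB97M-V/def2-TZVP the median reaction energy for this step's class would be about -70 kcal/mol in place of -61.9 kcal/mol.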